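The two reactants, `[N-:7]=[N+:2]=[CH:4][C:6](=O)[CH2:9]CC(F)(F)F` and `[N-:7]=[N+:2]=[CH:4][C:6](=O)[CH2:9]CC1CCC1`, share one reacting core. The carbonyl carbon C6 carries the diazo carbon C4 on one side and the methylene carbon C9 on the other, and C4 carries the nitrogens N2 and N7. The labelled step is `O=[C:6]([CH:4]=[N+:2]=[N-:7])[CH2:9]CC(F)(F)F>>[N:7]#[N:2].O=[C:6]=[CH:4][CH2:9]CC(F)(F)F`, and the cyclobutyl member runs through the same labelled atoms. As drawn, C9-C4 forms, C9-C6 breaks and C4-N2 breaks, while C6-C4 gains double-bond character, N2-N7 rises to a triple bond, and N2 and N7 leave as dinitrogen. The one change lies further off. Beyond C9 stands a second methylene, and that methylene bears either a trifluoromethyl group or a cyclobutyl ring. The varied group sits not on an atom that gains or loses a bond but on a neighbour of one.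

The forecaster pictured C9 moving with its bonding pair toward C4 as dinitrogen departs. A cyclobutyl ring should leave C9 as nucleophilic as an ordinary alkyl chain would be. The trifluoromethyl group should pull density from the chain and make C9 a poorer migrating group. That should raise the barrier of the trifluoromethyl member relative to the cyclobutyl one. The forecaster reasoned that distance from the reacting atoms would attenuate this inductive pull. The forecaster concluded that the cyclobutyl member would have the lower barrier, and it guessed a size for the gap.

Unless something else is named, an energy here is an electronic energy at ωB97M-V/def2-TZVP on geometries from B3LYP-D3(BJ)/def2-SVP in the gas phase, and a barrier is counted from the reactant at its lowest located minimum. The blind forecast that the cyclobutyl member would have the lower barrier holds: the barrier in electronic energy above the reactant at its lowest located minimum at ωB97M-V/def2-TZVP//B3LYP-D3(BJ)/def2-SVP in the gas phase for the trifluoromethyl member, 34.8 kcal/mol, is higher than that for the cyclobutyl member, 33.4 kcal/mol. As to the size of the gap, the blind forecast of 1.5 kcal/mol for the gap by which the cyclobutyl member would lie below the other, both barriers taken in electronic energy above the reactant at its lowest located minimum at ωB97M-V/def2-TZVP//B3LYP-D3(BJ)/def2-SVP in the gas phase, came out 0.1 kcal/mol too large, which counts as a hit. In the calculation's direct comparison of the pair, the barrier in electronic energy above the reactant at its lowest located minimum at ωB97M-V/def2-TZVP//B3LYP-D3(BJ)/def2-SVP in the gas phase of the trifluoromethyl member lies 1.4 kcal/mol above that of the cyclobutyl member.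

The next place to look is the transition state of each member. The varied group stands one methylene away from C9. The bonds to ask about next are C9-C4 and C9-C6, and then C4-N2. The optimised structures have C9-C4 at 2.21 Å and C9-C6 at 1.60 Å and C4-N2 at 2.21 Å at the transition state of the trifluoromethyl member, and C9-C4 at 2.23 Å and C9-C6 at 1.59 Å and C4-N2 at 2.17 Å at the transition state of the cyclobutyl member. By bond order is meant the Wiberg bond order in the IAO basis, at B3LYP-D3(BJ)/def2-SVP. The two members are about the same in the C9-C4 distance, the C9-C6 distance, the share of its change in bond order that C9-C4 has made, the share of its change in bond order that C9-C6 has made and the share of its change in bond order that C4-N2 has made, all at the transition state. For the bond to the leaving nitrogen, C4-N2 at the transition state of the cyclobutyl member, 2.17 Å, is shorter than that bond at the transition state of the trifluoromethyl member, 2.21 Å.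

How the bonds stand relative to one another is asked of each member in turn. C4-N2 is further along than C9-C4 at the transition state of the trifluoromethyl member, and C4-N2 is further along than C9-C6 at the transition state of the trifluoromethyl member. Turning to the cyclobutyl member, C4-N2 is further along than C9-C4 at the transition state of the cyclobutyl member, and at the transition state of the cyclobutyl member, C4-N2 is further along than C9-C6.

The step ends in dinitrogen and in `O=[C:6]=[CH:4][CH2:9]CC(F)(F)F` for one member and `O=[C:6]=[CH:4][CH2:9]CC1CCC1` for the other, each with C9 now bonded to C4. The reaction energy in electronic energy between the separate, relaxed molecules of the two sides at ωB97M-V/def2-TZVP//B3LYP-D3(BJ)/def2-SVP in the gas phase for the cyclobutyl member, -32.3 kcal/mol, and that for the trifluoromethyl member, -31.6 kcal/mol, are about the same. For the level of the geometries themselves, the barrier in electronic energy above the reactant at its lowest located minimum at B3LYP-D3(BJ)/def2-SVP in the gas phase for the cyclobutyl member, 43.6 kcal/mol, is lower than that for the trifluoromethyl member, 44.9 kcal/mol.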